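In `Clc1ccccc1[C:7](=[CH2:3])[N-:5][N+:6]#[C:2]c1ccccc1>>Clc1ccccc1[C:7]1=[N:5][N:6]=[C:2](c2ccccc2)[CH2:3]1`, C2 carries a phenyl group, C7 carries an ortho-chlorophenyl group, and C3 is a terminal methylene carbon with two hydrogens. The chlorine stands on the ring carbon next to the one bonded to C7. The step drawn here, read from left to right, is a 1,5-electrocyclisation of an N-vinyl nitrile imine. On the left stands the open-chain reactant `[CH2:3]=[C:7]([N-:5][N+:6]#[C:2]c1ccccc1)c1ccccc1Cl`, whose reacting skeleton is a chain of five atoms. C3 is doubly bonded to C7, C7 is singly bonded to N5, N5 is singly bonded to N6, and N6 is triply bonded to C2. N5 bears a formal negative charge and N6 a formal positive charge. On the right stands `Clc1ccccc1[C:7]1=[N:5][N:6]=[C:2](c2ccccc2)[CH2:3]1`, a neutral five-membered ring of three carbons and two adjacent nitrogens. The new bond is C2-C3, which forms between the two ends of the chain. C2 has two neighbours in the reactant, N6 and a phenyl carbon, and three in the product. The drawing shows no bond breaking between any two atoms, and the remaining changes are changes of bond order. N5-C7 rises to a double bond. C7-C3 drops to a single bond. C2-N6 drops from a triple to a double bond. In the product, C3 lies between C2 and C7 as the only ring carbon with hydrogens. Each reaction energy is taken between the reactant and the product, each at its lowest located minimum; the two levels differ in how the energy is computed, not in the structures: the geometries are those of B3LYP-D3(BJ)/def2-SVP; the energies are electronic, in the gas phase. The reaction energy of this step is -42.2 kcal/mol at B3LYP/def2-SVP, -44.4 kcal/mol at B3LYP-D3(BJ)/def2-SVP; that is a shift of -2.2 kcal/mol. Within the class, over 133 counted steps, shifts run from -2.1 kcal/mol to -0.7 kcal/mol in eight cases of ten, with a median of -1.5 kcal/mol; among those counted, this step lies under that span. With a further step of this class in hand, its reaction energy at B3LYP/def2-SVP less 1.5 kcal/mol stands for the one at B3LYP-D3(BJ)/def2-SVP, allowing 0.8 kcal/mol, that span's farthest reach from its median; such a margin covers the move from one level to the other and says nothing of the error left at the second. This step by the rule: -42.2 kcal/mol less 1.5 kcal/mol comes to -43.7 kcal/mol; the value computed at B3LYP-D3(BJ)/def2-SVP is -44.4 kcal/mol; the difference, 0.7 kcal/mol, is inside the margin; since the margin is the span's longer side, a step beyond the end nearer the median can still lie inside it. B3LYP-D3(BJ)/def2-SVP puts this step's reaction energy too high: on the same geometries ωB97M-V/def2-TZVP gives -53.6 kcal/mol.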